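In `CC(=O)[N-:1]/[N+:4](C)=[N:6]/C.C[C:5](C)=[CH2:7]>>CC(=O)[N:1]1[N:4](C)[N:6](C)[C:5](C)(C)[CH2:7]1` two bonds have to be made, N6-C5 and N1-C7.

As drawn, from left to right, this step is a 1,3-dipolar cycloaddition of an azimine to an alkene.

The azimine `C/[N:6]=[N+:4](\C)[N-:1]C(C)=O` is an open chain of three nitrogen atoms. N1 at one end carries the negative charge and an acetyl group. The central N4 carries the positive charge and a methyl group. N6 at the other end is joined to N4 by a double bond and carries a methyl group. The alkene `[CH2:7]=[C:5](C)C` has its double bond between C5, which bears two methyl groups, and C7, a methylene end. The new bonds pair the chain's ends with the alkene's carbons: N6 with the dimethyl-substituted C5, and the acetyl-bearing N1 with C7. N6-N4 drops to a single bond, and C5-C7 drops to a single bond. The product `CC(=O)[N:1]1[CH2:7][C:5](C)(C)[N:6](C)[N:4]1C` holds a new five-membered ring of N1, N4, N6, C5 and C7, with no formal charge on any ring atom. In it N1 bears the acetyl group, N4 and N6 one methyl group each, C5 two methyl groups and C7 two hydrogens.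

The two barriers told here count from the separated molecules; in this class two molecules meet at the saddle point; all at B3LYP-D3(BJ)/def2-SVP in the gas phase, the geometries and harmonic frequencies too. A barrier with zero-point energy is the electronic barrier plus the change in the energy that vibrations retain at absolute zero. This step's barrier goes from 8.1 kcal/mol in electronic energy to 9.7 kcal/mol with zero-point energy: by +1.6 kcal/mol. 198 steps of the class are counted: their median correction is +1.6 kcal/mol, and four of five run from +1.2 kcal/mol to +2.0 kcal/mol; this step's correction lies inside that range. To estimate a further step of this class, add 1.6 kcal/mol to its electronic barrier and expect to be within 0.4 kcal/mol, as for at least four in five counted steps. Applied here the rule yields 9.7 kcal/mol, the calculation 9.7 kcal/mol; that leaves 0.0 kcal/mol, which is inside the margin.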